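The bonds to be made and broken go by the atom labels of the reaction as drawn: `FC(F)(F)/[CH:7]=[CH:3]/[CH:8]=[CH2:1].O=C1N(C2CC2)C(=O)[CH:2]=[CH:4]1>>O=C1N(C2CC2)C(=O)[C@H:2]2[C@H:7](C(F)(F)F)[CH:3]=[CH:8][CH2:1][C@@H:4]12`. As drawn, from left to right, this step is a Diels-Alder reaction.

Two bonds have to be made: C1-C4 and C7-C2 form. As drawn, no pair of atoms loses its bond outright. Instead, C1-C8 drops to a single bond, C3-C7 drops to a single bond and C2-C4 drops to a single bond, while C3-C8 rises to a double bond.

On the left stand two molecules. The diene is an open chain whose four carbons run C1, C8, C3, C7. C1 is a methylene end with two hydrogens, C8 and C3 carry one hydrogen each, and C7 carries one hydrogen and the trifluoromethyl group. The other molecule is a five-membered imide ring made of one nitrogen, two carbonyl carbons, C2 and C4. Each of C2 and C4 carries one hydrogen and is bonded to one carbonyl carbon. The ring nitrogen carries a cyclopropyl group.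

On the right stands a single molecule with a new six-membered carbon ring, made of C1, C8, C3, C7, C2 and C4. This ring shares the C2-C4 edge with the five-membered imide ring. In the product, the trifluoromethyl group on C7 stands next to C2, and C1 is a methylene group bonded to C4. C2, C4 and C7 are drawn with defined stereochemistry.

One set of geometries, optimised at B3LYP-D3(BJ)/def2-SVP, serves both levels; all energies are electronic energies in the gas phase; by reaction energy is meant the difference between the separate, relaxed molecules of the two sides. From B3LYP-D3(BJ)/def2-SVP to B3LYP-D3(BJ)/def2-TZVP this step's reaction energy goes from -51.8 kcal/mol to -41.9 kcal/mol, a shift of +9.9 kcal/mol. Within the class, over 4,069 counted steps, the shift has its median at +7.6 kcal/mol; +5.0 kcal/mol to +8.9 kcal/mol holds eight of ten; this step is among those counted and lies over that span. On a further step of the class, the reaction energy at B3LYP-D3(BJ)/def2-TZVP is estimated as the one at B3LYP-D3(BJ)/def2-SVP plus 7.6 kcal/mol; the margin is 2.6 kcal/mol, that span's farthest reach from its median; what the margin covers is the shift's spread among the counted steps, not the error of either level. Worked on this step, -51.8 kcal/mol plus 7.6 kcal/mol makes -44.2 kcal/mol; at B3LYP-D3(BJ)/def2-TZVP the calculation gives -41.9 kcal/mol, 2.3 kcal/mol away, inside the margin; since the margin is the span's longer side, a step beyond the end nearer the median can still lie inside it. B3LYP-D3(BJ)/def2-TZVP puts this step's reaction energy too high: on the same geometries ωB97M-V/def2-TZVP gives -52.0 kcal/mol.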